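How high is the barrier for this ring to move? I start with the drawing.

`c1ccc(Cc2cnc3C(CN(c3c2)C([CH2:3][N:1]2[C@@H:5]([C:2](=O)N3CCOCC3)[CH2:8][NH:6][C@@H:4]([CH2:10]2)[CH3:7])=O)(C)C)cc1`

No bond forms or breaks: this is a piperazine ring passing out of its chair. I trace the moving part first: C4-C10-N1-C5-C8-N6. N1 and N6 face each other across the ring. C8 and C10 are plain methylene carbons. C4 and C5 are stereocentres, and each keeps its configuration along the path. C4 carries the methyl carbon C7. C5 carries C2, the carbonyl carbon of an amide whose nitrogen belongs to a morpholine. N1 carries C3, a methylene leading to a second amide. That amide's nitrogen sits in a five-membered ring fused to a pyridine. This fused unit holds a carbon with a pair of methyl groups and, on its pyridine ring, a benzyl group. N6 carries H6.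

The origin of both geometries and energies is a neural network potential, OrbMol v2. I have four groups on one ring, and the drawing leaves their stance open. How do they stand at the start? C7 on C4 is equatorial, C3 on N1 is equatorial, C2 on C5 is equatorial and H6 on N6 is axial in the starting chair. Where does the ring go from there? A chair lies at the start and a twist-boat at the end. Does the pucker deepen at the top of the path, or only beyond it? The ring's puckering amplitude reads 0.59 Å in the transition structure, against 0.55 Å in the chair and 0.78 Å in the twist-boat. What happens at N1, the nitrogen with the heavy arm? In the chair the sum of the three bond angles at N1 is about 335°, at the transition state 332°, in the twist-boat about 335°. And at N6, which holds H6? In the chair the angle sum at N6 is about 330°, at the transition state 343°, in the twist-boat about 335°. I note the level of the numbers before I read the energies. The potential imitates ωB97M-V/def2-TZVPD. Now I ask how far up the path goes. The scale is gas-phase electronic energy, from the starting form. The ring crosses a saddle point 12.0 kcal/mol above the start. The path began from a single initial conformer. The step ends 7.2 kcal/mol above its start. From there the twist-boat faces a barrier of 4.8 kcal/mol for the way back. The step ends short of the inverted chair, which was not calculated.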